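The forecaster could see the structures, the bonds that change, the level and the medium, and it could see no number from the calculation. The step as drawn is `CCC[N:9](C)C.C[CH:8](C)[Cl:1]>>CCC[N+:9](C)(C)[CH:8](C)C.[Cl-:1]`. As drawn, from left to right, this step is a Menshutkin reaction (an amine with an alkyl halide). Partner A is `CCC[N:9](C)C`, which bears N9, and partner B is `C[CH:8](C)[Cl:1]`, which bears Cl1 and C8.

Reading the drawing: N9 has three carbon neighbours on the left, namely a propyl chain and two methyl groups, and it is neutral. C8 is bonded to two methyl groups, one hydrogen and Cl1. On the right N9 has four carbon neighbours and a formal positive charge, and Cl1 stands alone as a chloride ion with a formal negative charge. Two neutral molecules go in, and a cation and an anion come out. N9-C8 forms and C8-Cl1 breaks. C8 keeps its two methyl groups and its hydrogen, and the propyl chain stays on N9 on both sides.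

Now the forecast, from the structures alone. The forecaster pictured N9 attacking C8 from the side opposite Cl1. The forecaster reasoned that the two methyl groups on C8 would slow that attack. It reasoned that a tertiary amine would be a good donor but an encumbered one. The forecaster argued that chloride would be a moderate leaving group, and that the bond to it would have to stretch before the nitrogen lone pair gained enough overlap. The forecaster expected the cost of tying the two partners together to count in the barrier as well. It expected all of these factors to lead to one definite figure for the free-energy barrier above the complex. For the geometry the forecaster expected C8-Cl1 to be stretched past its normal length. It expected N9-C8 to be longer than a final bond but already engaged. The forecaster reasoned that the separation of charge would favour a product-like arrangement. It judged that the transition state would still be central.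

Now the computed path. The path runs in one stage, and the transition state has a single imaginary frequency of 312i cm-1. Of the stretching of the two forming and breaking bonds in the imaginary mode, N9-C8 makes up 49%.

The breaking bond comes in two readings: C8-Cl1 measuring 1.87 Å at the reactant end of the path and C8-Cl1 measuring 2.44 Å at the transition state. The forecast of 2.40 Å for C8-Cl1 came out 0.04 Å too short, which counts as a hit.

For the forming bond the reading is N9-C8 measuring 2.48 Å. The forecast of 2.10 Å for N9-C8 came out 0.38 Å too short. The path closes with N9-C8 measuring 1.56 Å at the product end of the path.

How straight is the line through the three reacting atoms? The optimised structure has an angle N9-C8-Cl1 of 151° at the transition state.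

Lengths alone leave open how far each bond has come, so bond orders are the next thing to look at. For these and for the charges, the charges are IAO charges and the bond orders are of Wiberg's kind, in the IAO basis, at B3LYP-D3(BJ)/ma-def2-SVP (with p functions on hydrogen). The optimised structure shows N9-C8 with a bond order of 0.22 at the transition state and C8-Cl1 with a bond order of 0.39. Measured against the full change, N9-C8 has covered 24% of the way to its product bond order, and C8-Cl1 has covered 57% of the way to its product bond order. C8-Cl1 is further along than N9-C8 at the transition state, with a synchronicity of 0.59 at the transition state. On average the two forming and breaking bonds stand at 40% of their change in bond order at the transition state. The blind forecast that the transition state would be central holds: the transition state is central.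

Charges, atom by atom, for the three atoms at the centre of the change. The calculation has -0.25 e on N9 at the reactant end of the path, -0.01 e on C8 and -0.24 e on Cl1. The picture one point along is -0.18 e on N9 at the transition state, 0.13 e on C8 and -0.69 e on Cl1. Counted per molecule, partner A has given up 0.20 e of charge at the transition state, and partner B has taken up 0.20 e of charge at the transition state.

Then the frontier orbitals of the two partners. The pair to look at here is the HOMO of partner A at -5.7 eV at B3LYP-D3(BJ)/ma-def2-SVP (with p functions on hydrogen) and the LUMO of partner B at 0.1 eV at B3LYP-D3(BJ)/ma-def2-SVP (with p functions on hydrogen). Setting the two possible pairings side by side, the gap from the HOMO of partner A to the LUMO of partner B at B3LYP-D3(BJ)/ma-def2-SVP (with p functions on hydrogen), 5.8 eV, is smaller than the gap from the HOMO of partner B to the LUMO of partner A at B3LYP-D3(BJ)/ma-def2-SVP (with p functions on hydrogen), 8.5 eV.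

Energies come at the end of these notes. Unless something else is named, an energy here is a free energy (harmonic, 1 atm) at ωB97M-V/def2-TZVP on geometries from B3LYP-D3(BJ)/ma-def2-SVP (with p functions on hydrogen) in a conductor-like polarizable continuum model of acetonitrile, and a barrier is counted from the complex of the two partners; the geometries were optimised in that medium too. What does it cost to bend each partner into its transition-state shape? The electronic distortion energy of partner B at B3LYP-D3(BJ)/ma-def2-SVP (with p functions on hydrogen) in a conductor-like polarizable continuum model of acetonitrile, 18.4 kcal/mol, is larger than that of partner A, 0.8 kcal/mol. For the electronic ledger of the step, the 0.8 kcal/mol of electronic energy to distort partner A, the 18.4 kcal/mol of electronic energy to distort partner B and the electronic interaction energy of -11.2 kcal/mol between them add up to the barrier of 8.0 kcal/mol in electronic energy above the separated molecules at B3LYP-D3(BJ)/ma-def2-SVP (with p functions on hydrogen) in a conductor-like polarizable continuum model of acetonitrile.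

Across the whole step the calculation has a reaction energy of -14.0 kcal/mol in free energy (harmonic, 1 atm) between the minima at the two ends of the path at ωB97M-V/def2-TZVP//B3LYP-D3(BJ)/ma-def2-SVP (with p functions on hydrogen) in a conductor-like polarizable continuum model of acetonitrile.

The climb from the complex comes out as a 21.2 kcal/mol barrier in free energy (harmonic, 1 atm) above the complex of the two partners at ωB97M-V/def2-TZVP//B3LYP-D3(BJ)/ma-def2-SVP (with p functions on hydrogen) in a conductor-like polarizable continuum model of acetonitrile. The blind forecast of 27.0 kcal/mol for the barrier in free energy (harmonic, 1 atm) above the complex of the two partners at ωB97M-V/def2-TZVP//B3LYP-D3(BJ)/ma-def2-SVP (with p functions on hydrogen) in a conductor-like polarizable continuum model of acetonitrile came out 5.8 kcal/mol too high.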